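As drawn, `[CH:5]#[CH:8].CC(C)(C)[S:9][OH:7]>>CC(C)(C)[S@:9]([CH:8]=[CH2:5])=[O:7]` starts from ethyne, whose carbons C5 and C8 each carry one hydrogen, and from a sulfenic acid, whose sulfur S9 carries a tert-butyl group and the oxygen O7, with H7 on that oxygen. The step drawn here, read from left to right, is a syn addition of a sulfenic acid to an alkyne over five centres, giving the vinyl sulfoxide. Two bonds form and one breaks. O7-H7 breaks, and H7 ends on C5, where C5-H7 forms. At the other alkyne carbon, C8-S9 forms, joining the sulfur to the carbon framework. C5-C8, drawn triple in ethyne, is drawn double in the product. The sulfur-oxygen bond, single in the acid, is likewise drawn double there, and S9 is a stereocentre with a defined configuration. What is new in the product is a vinyl group on sulfur: C8 bears S9 and one hydrogen, and C5 bears two hydrogens, the former H7 among them. On geometries from B3LYP-D3(BJ)/def2-SVP throughout: electronic energies in the gas phase, with barriers from the separated molecules. The barrier of this step: 7.8 kcal/mol at B3LYP-D3(BJ)/def2-SVP; 13.9 kcal/mol at ωB97M-V/def2-TZVP; the move, +6.1 kcal/mol. The moves of 338 steps computed alike in its class have the median +6.1 kcal/mol; eight of ten moves range from +5.4 kcal/mol to +6.8 kcal/mol: this step lies inside that span. The class's median added to the barrier at B3LYP-D3(BJ)/def2-SVP estimates the barrier at ωB97M-V/def2-TZVP for a next step computed alike, 0.7 kcal/mol being the allowance: the sum lay that near in eight of ten or more of the steps counted. Taken as it is, this step's barrier at B3LYP-D3(BJ)/def2-SVP misses the one at ωB97M-V/def2-TZVP by 6.1 kcal/mol; after the median is added the sum, 13.9 kcal/mol, stands 0.0 kcal/mol away, within the allowance. The 338 steps counted include this step.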